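Student: How much does the barrier of this step differ when I take another level of theory?

Tutor: Begin with the groups in the drawing, `CC(=O)O[C:8]1=[CH:3][C:9](=[O:7])[C:2](=[O:4])[O:1]1>>CC(=O)O[C:8]([CH:3]=[C:9]=[O:7])=[O:1].[C-:2]#[O+:4]`. The reactant is a five-membered ring. Its ring atoms run O1, C2, C9, C3, C8 and back to O1. C2 carries the carbonyl oxygen O4 and C9 carries the carbonyl oxygen O7, so two carbonyl carbons stand side by side. C2 is bonded to the ring oxygen O1 as well. C8, on the other side of O1, bears an acetoxy group, and C3, its neighbour, carries the one ring hydrogen.

As drawn, from left to right, this step is a loss of carbon monoxide from a furan-2,3-dione to an alpha-oxoketene.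

Now compare the two sides. O1-C2 and C2-C9 break, and C2 leaves with O4 as carbon monoxide. In the remaining chain, O1-C8 rises to a double bond, C9-C3 rises to a double bond and C3-C8 drops to a single bond, while in the carbon monoxide C2-O4 rises to a triple bond. C9 ends up doubly bonded to both C3 and O7.

Two questions stay open. How high is the saddle point between these sides, and what does each level make of it? The saddle point and the minima on both sides were optimised at B3LYP-D3(BJ)/def2-SVP, and every other level here is a single point on those structures.

Barriers are counted from the reactant at its lowest located minimum; unless something else is named they are given in electronic energy, in the gas phase, at B3LYP-D3(BJ)/def2-SVP. For the geometry's own level, the calculation has a barrier in electronic energy above the reactant at its lowest located minimum at B3LYP-D3(BJ)/def2-SVP in the gas phase that comes to 21.4 kcal/mol. The whole step comes with a 12.5 kcal/mol reaction energy in electronic energy between the separate, relaxed molecules of the two sides at B3LYP-D3(BJ)/def2-SVP in the gas phase.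

Take the other functionals one at a time, starting with PBE0-D3(BJ)/def2-SVP. The saddle point stands at a barrier in electronic energy above the reactant at its lowest located minimum at PBE0-D3(BJ)/def2-SVP//B3LYP-D3(BJ)/def2-SVP in the gas phase that comes to 27.2 kcal/mol, and the step carries a 20.5 kcal/mol reaction energy in electronic energy between the separate, relaxed molecules of the two sides at PBE0-D3(BJ)/def2-SVP//B3LYP-D3(BJ)/def2-SVP in the gas phase. Set against B3LYP-D3(BJ)/def2-SVP, PBE0-D3(BJ)/def2-SVP//B3LYP-D3(BJ)/def2-SVP raises the barrier, counted from the reactant at its lowest located minimum, by 5.7 kcal/mol, both in electronic energy in the gas phase.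

Next is M06-2X/def2-TZVP. Here the step has a barrier in electronic energy above the reactant at its lowest located minimum at M06-2X/def2-TZVP//B3LYP-D3(BJ)/def2-SVP in the gas phase that comes to 22.1 kcal/mol, along with a 6.2 kcal/mol reaction energy in electronic energy between the separate, relaxed molecules of the two sides at M06-2X/def2-TZVP//B3LYP-D3(BJ)/def2-SVP in the gas phase. Set against B3LYP-D3(BJ)/def2-SVP, M06-2X/def2-TZVP//B3LYP-D3(BJ)/def2-SVP moves the barrier, counted from the reactant at its lowest located minimum, by 0.7 kcal/mol, which counts as about the same, both in electronic energy in the gas phase.

The last three levels share one functional and differ in basis set. Begin with ωB97X-D/def2-SVP, which brings a barrier in electronic energy above the reactant at its lowest located minimum at ωB97X-D/def2-SVP//B3LYP-D3(BJ)/def2-SVP in the gas phase that comes to 25.8 kcal/mol and a 13.5 kcal/mol reaction energy in electronic energy between the separate, relaxed molecules of the two sides at ωB97X-D/def2-SVP//B3LYP-D3(BJ)/def2-SVP in the gas phase. Set against B3LYP-D3(BJ)/def2-SVP, ωB97X-D/def2-SVP//B3LYP-D3(BJ)/def2-SVP raises the barrier, counted from the reactant at its lowest located minimum, by 4.4 kcal/mol, both in electronic energy in the gas phase.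

Then comes ωB97X-D/def2-TZVP, with a barrier in electronic energy above the reactant at its lowest located minimum at ωB97X-D/def2-TZVP//B3LYP-D3(BJ)/def2-SVP in the gas phase that comes to 22.4 kcal/mol and a 7.4 kcal/mol reaction energy in electronic energy between the separate, relaxed molecules of the two sides at ωB97X-D/def2-TZVP//B3LYP-D3(BJ)/def2-SVP in the gas phase. Set against B3LYP-D3(BJ)/def2-SVP, ωB97X-D/def2-TZVP//B3LYP-D3(BJ)/def2-SVP moves the barrier, counted from the reactant at its lowest located minimum, by 0.9 kcal/mol, which counts as about the same, both in electronic energy in the gas phase.

Finally, ωB97X-D/6-311+G(d,p) brings a barrier in electronic energy above the reactant at its lowest located minimum at ωB97X-D/6-311+G(d,p)//B3LYP-D3(BJ)/def2-SVP in the gas phase that comes to 21.6 kcal/mol and a 6.3 kcal/mol reaction energy in electronic energy between the separate, relaxed molecules of the two sides at ωB97X-D/6-311+G(d,p)//B3LYP-D3(BJ)/def2-SVP in the gas phase. Set against B3LYP-D3(BJ)/def2-SVP, ωB97X-D/6-311+G(d,p)//B3LYP-D3(BJ)/def2-SVP moves the barrier, counted from the reactant at its lowest located minimum, by 0.1 kcal/mol, which counts as about the same, both in electronic energy in the gas phase.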